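What could the forecaster see, and what not? It saw the drawn reactant `C#[C:5]/[C:9](N)=[N:3]\[CH2:7][CH3:4]`, the three products, the list of bonds that change, and the level and medium of the calculation. It saw no number at all.

What do the structures say? One molecule gives three: `C=C`, `N#CN` and `C#C`. The whole change is `C#[C:5]/[C:9](N)=[N:3]\[CH2:7][CH3:4]>>[CH2:4]=[CH2:7].N[C:9]#[N:3].C#[CH:5]`. H4 sits on the methyl carbon C4 in the reactant and on the alkyne carbon C5 in the product. C5-H4 forms. C4-H4 breaks, C7-N3 breaks and C9-C5 breaks. C7-C4 rises to a double bond, and C9-N3 to a triple bond. The six reacting atoms, H4, C4, C7, N3, C9 and C5, form a six-membered ring at the saddle point.

How did the forecaster come to its barrier? The forecaster reasoned that two skeletal sigma bonds had to open in one event. It reasoned that the hydrogen had to come from a methyl group with nothing to activate it, and that the sp carbon receiving it would be a poor acceptor. The amino group on C9 was thought to help the developing triple bond, but the forecaster judged that it would do little for the hydrogen transfer. Fragmentations of this kind should, in the forecaster's view, demand high temperatures, and the forecaster concluded that opening two skeletal bonds at once would put the barrier in the upper range of such steps.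

What geometry did it picture? The forecaster expected the hydrogen to stand roughly in the middle between C4 and C5, with C4-H4 stretched accordingly. The forecaster argued that C7-N3 would have to be largely severed for the ethylene double bond to appear, and it guessed a long distance for that bond. With breaking and making both advanced and neither complete, the transition state should be central.

Whose numbers come next, and under what convention? The saddle point and the energies, at B3LYP-D3/TZVP, come from the RGD1 data set, which assigned the saddle point to this reaction with a trained classifier and reports no path followed from it at a DFT level; ours, on the data set's geometries, are the bond orders and charges, at B3LYP-D3(BJ)/def2-SVP. For the energies, unless something else is named, an energy here is an electronic energy at B3LYP-D3/TZVP in the gas phase, and a barrier is counted from the reactant as the data set optimised it on its own. For the rest, by bond order is meant the Wiberg bond order in the IAO basis, by charge the IAO charge, at B3LYP-D3(BJ)/def2-SVP on the data set's geometries.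

Where do the four forming and breaking bonds stand at the saddle point? The calculation gives C5-H4 at 1.16 Å and C4-H4 at 1.63 Å and C7-N3 at 2.10 Å and C9-C5 at 1.78 Å at the transition state. On the hydrogen between its two carbons: C5-H4 at the transition state, 1.16 Å, is shorter than C4-H4, 1.63 Å. The calculation also gives a C5-H4 bond order of 0.69 at the transition state and a C4-H4 bond order of 0.21.

How far has each bond come? For the hydrogen transfer, C5-H4 has made 73% of its change in bond order, and C4-H4 has made 78% of its change in bond order. For the two skeletal bonds, C7-N3 has made 62% of its change in bond order, and C9-C5 has made 45% of its change in bond order. On the carbon-carbon bond to the alkyne: at the transition state, C9-C5 is less advanced than C7-N3. Over the whole set, on average the four forming and breaking bonds stand at 65% of their change in bond order at the transition state, and the calculation gives a synchronicity of 0.89 at the transition state.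

How high is the saddle point? The calculation gives a barrier in electronic energy at B3LYP-D3/TZVP in the gas phase (above the reactant as the data set optimised it on its own) that comes to 81.9 kcal/mol.

Where do the three products stand? The calculation gives a reaction energy of 38.9 kcal/mol in electronic energy at B3LYP-D3/TZVP in the gas phase (between the molecules of the two sides, each as the data set optimised it on its own).

What does the way back cost? The calculation gives a reverse barrier of 42.9 kcal/mol in electronic energy at B3LYP-D3/TZVP in the gas phase (above the separate products, each as the data set optimised it on its own).

What became of the forecast, item by item? On the barrier: the blind forecast of 50.0 kcal/mol for the barrier in electronic energy at B3LYP-D3/TZVP in the gas phase (above the reactant as the data set optimised it on its own) came out 31.9 kcal/mol too low. On the carbon-hydrogen bond that breaks: the blind forecast of 1.38 Å for C4-H4 at the transition state came out 0.25 Å too short. On the carbon-nitrogen bond that breaks: the forecast of 2.05 Å for C7-N3 came out 0.05 Å too short, which counts as a hit. On the position of the transition state: the blind forecast that the transition state would be central does not hold: the transition state is late.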